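Nothing here gets taken on trust, so begin with what is drawn. In `O=[C:8]=[CH:3]Cl` the carbon C8 carries one oxygen by a double bond and is joined by a second double bond to C3, and C3 carries a chlorine and a hydrogen. In `N#Cc1cccc([CH:4]=[O:7])c1` the aldehyde carbon C4 carries a hydrogen, is double-bonded to O7 and stands on a benzene ring. That ring also holds a cyano group, with one ring carbon between the two substituents.

Now the other end, `N#Cc1cccc([C@@H:4]2[C@H:3](Cl)[C:8](=O)[O:7]2)c1`. This molecule holds a four-membered ring with one oxygen in it. Going round that ring, one meets C4, C3, C8 and O7. C3 keeps its chlorine, C4 keeps the aryl group, and C8 keeps its outer oxygen, now as a carbonyl group. The drawing also fixes a configuration at both C3 and C4. Each of the two molecules brings a pair of bonded atoms into the ring: C3 and C8 from one, C4 and O7 from the other. So two bonds must form, C3-C4 and C8-O7. C3-C8 drops to a single bond, and C4-O7 drops to a single bond.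

A drawing of the two ends leaves the real questions open. Is there any resting point between them? Where on the path does the transition state lie? How high is it? And do the two new bonds change together or one after the other? Only the calculation can be asked, and its terms have to be fixed beforehand. Barriers are counted from the complex of the two partners; unless something else is named they are given in electronic energy, in the gas phase, at B3LYP-D3(BJ)/def2-SVP. Further, bond orders are Wiberg bond orders in the IAO basis.

What stands between the two ends? The path runs in one stage.

That leaves a single saddle point to examine, and its place has to be known. The transition state lies at 23% of the stretch of the path in which the bonds change, and judged by how far the bond changes have come, the transition state is early.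

What needs inspecting at that place is the distance across each new bond, C3-C4 and C8-O7, along with the energy of the pair of molecules. At 23% of the stretch of the path in which the bonds change the electronic energy at B3LYP-D3(BJ)/def2-SVP in the gas phase is 19.6 kcal/mol above the complex of the two partners, with C3-C4 at 2.46 Å (bond order 0.21), C8-O7 at 1.72 Å (0.48). Which of the two new bonds has come further there? At the transition state, C8-O7 is further along than C3-C4.

A height from one method deserves a second opinion. The calculation finds a barrier in electronic energy above the complex of the two partners at B3LYP-D3(BJ)/def2-SVP in the gas phase that comes to 19.6 kcal/mol. Beside it, a second method gives a barrier in electronic energy above the complex of the two partners at ωB97M-V/def2-TZVP//B3LYP-D3(BJ)/def2-SVP in the gas phase that comes to 23.6 kcal/mol.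

A single point speaks for that point alone. For the whole stretch a different measure is needed: the place where each new bond goes through the middle of its change. Taking the two in turn, C8-O7 is half changed at 25% of the stretch of the path in which the bonds change, and C3-C4 is half changed at 42% of that stretch.

What remains is the product end of the stretch. Are both new bonds in place there, and where does the energy stand? At 99% of the stretch of the path in which the bonds change the electronic energy at B3LYP-D3(BJ)/def2-SVP in the gas phase is 10.9 kcal/mol below the complex of the two partners, with C3-C4 at 1.61 Å (bond order 0.91), C8-O7 at 1.39 Å (0.97).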